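Note to self on this case. The forecaster could see the two structures, the bonds that change, the level, the medium and the question asked. It could see no number of the calculation: no energy, no length, no bond order.

The step as drawn: `C=CC[N+:8](=[CH2:1])[O-:9].CO/[CH:7]=[CH:4]/C#N>>C=CC[N:8]1[CH2:1][C@H:4](C#N)[C@@H:7](OC)[O:9]1`

The step drawn here, read from left to right, is a 1,3-dipolar cycloaddition of a nitrone to an alkene.

Partner A is `C=CC[N+:8](=[CH2:1])[O-:9]`, which bears C1, N8 and O9, and partner B is `CO/[CH:7]=[CH:4]/C#N`, which bears C4 and C7.

Reading the drawing slowly. In partner A, C1 is a methylene end with a double bond to N8, and N8 also carries O9 and an allyl group. N8 bears the formal plus and O9 the formal minus. In partner B, C4 carries the cyano group, C7 carries the methoxy group, and the two carbons share a double bond. C1-C4 forms and O9-C7 forms. C4-C7 drops to a single bond, and C1-N8 drops to a single bond. The product has a five-membered ring: N8, C1, C4, C7, O9, and back to N8. The formal charges are gone in the drawn product, the allyl double bond is untouched, and the cyano and methoxy groups stay on their carbons.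

Now the forecast. The forecaster reasoned that the alkene would be push-pull, with the cyano group withdrawing from C4 and the methoxy group donating into C7. It reasoned that O9 would be the more nucleophilic end of the dipole and that C7 would be the electrophilic end of the alkene. The forecaster concluded that O9-C7 should be the shorter of the two forming bonds at the transition state. The forecaster thought that the methoxy group would raise the lowest empty orbital of the alkene and blunt part of the activation from the cyano group, and it expected the barrier to carry that cost. The forecaster pictured both forming bonds as still long and the ring as not yet in its final shape, and it judged that the transition state would be central.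

On to the calculation. The saddle point here is the exo one, with the cyano group as the reference group, and its reacting atoms form a ring of five. The optimised structure has a single imaginary frequency of 420i cm-1, and the path has a single stage.

For the new carbon-carbon bond, the optimised structures give C1-C4 at 1.56 Å at the product end of the path and C1-C4 at 2.21 Å at the transition state.

The forecast of 2.30 Å for C1-C4 was 0.09 Å too long, which counts as a hit.

For the new oxygen-carbon bond, the same structures give O9-C7 at 1.42 Å at the product end of the path and O9-C7 at 2.01 Å at the transition state.

The forecast of 2.05 Å for O9-C7 was 0.04 Å too long, which counts as a hit.

Lengths are one measure, electrons another. Charges are IAO charges and bond orders are Wiberg bond orders in the IAO basis, at B3LYP-D3(BJ)/def2-SVP. The saddle point carries a C1-C4 bond order of 0.37 at the transition state and an O9-C7 bond order of 0.39. The drawn double bonds and the bond from nitrogen to oxygen appear as a C1-N8 bond order of 1.41, a C4-C7 bond order of 1.33 and an N8-O9 bond order of 1.16. O9-C7 and C1-C4 are about equally far along at the transition state, with a synchronicity of 0.98 at the transition state. Of the stretching of the two forming bonds in the imaginary mode, C1-C4 makes up 61%, and of the stretching of the two forming bonds in the imaginary mode, O9-C7 makes up 39%. The two forming bonds have made 39% of their change in bond order on average at the transition state.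

Now the place of the saddle point on the path. The blind forecast that the transition state would be central does not hold: this is an early transition state.

Energies next. What follows is electronic energy at M06-2X/def2-TZVP on geometries from B3LYP-D3(BJ)/def2-SVP in the gas phase, with each barrier counted from the separated molecules, wherever nothing else is named. What does it cost to bend the partners, and what comes back? The electronic distortion energy of partner A at B3LYP-D3(BJ)/def2-SVP in the gas phase, 15.4 kcal/mol, is larger than that of partner B, 13.4 kcal/mol. The same geometry carries an electronic interaction energy of -24.8 kcal/mol between the two distorted partners at the transition state at B3LYP-D3(BJ)/def2-SVP in the gas phase.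

The orbitals and the charge flow belong in these notes too. The gap from the HOMO of partner B to the LUMO of partner A at B3LYP-D3(BJ)/def2-SVP, 6.2 eV, is larger than the gap from the HOMO of partner A to the LUMO of partner B at B3LYP-D3(BJ)/def2-SVP, 5.0 eV. Partner A has given up 0.03 e of charge at the transition state, and partner B has taken up 0.03 e of charge at the transition state.

The step as a whole comes with a reaction energy of -34.1 kcal/mol between the separate, relaxed molecules of the two sides, in electronic energy at M06-2X/def2-TZVP//B3LYP-D3(BJ)/def2-SVP in the gas phase.

Last comes the height of the pass. One set of structures, the saddle point and the minima on both sides as optimised at B3LYP-D3(BJ)/def2-SVP, gives a barrier in electronic energy above the separated molecules in the gas phase of 3.9 kcal/mol at B3LYP-D3(BJ)/def2-SVP, 4.2 kcal/mol at M06-2X/6-31G(d), 7.1 kcal/mol at PBE0-D3(BJ)/def2-TZVP, 8.2 kcal/mol at ωB97M-V/def2-TZVP and 9.2 kcal/mol at M06-2X/def2-TZVP.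

The blind forecast of 13.0 kcal/mol for the barrier in electronic energy above the separated molecules at M06-2X/def2-TZVP//B3LYP-D3(BJ)/def2-SVP in the gas phase was 3.8 kcal/mol too high.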